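Before trusting any barrier, ask what the drawing alone tells. In `C[CH2:7][NH:8][CH2:3][CH:1](C)O`, the nitrogen N8 carries one hydrogen and sits between two carbons: C7, which bears a methyl group and the hydrogen H7, and the methylene carbon C3. C3 is bonded in turn to C1, and C1 holds a methyl group and a hydroxyl group. The products are `C/[CH:7]=[NH+:8]\[CH2-:3]` and `C[CH2:1]O`. Reading one side against the other, C1-C3 breaks, C7-H7 breaks, and C1-H7 forms, so H7 passes from C7 to C1 while the molecule parts into two fragments. The fragment that keeps N8 is drawn with a positive formal charge on nitrogen and a negative one on C3; the other fragment is neutral. At the saddle point the reacting atoms form a ring of five atoms.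

What has to be fixed before an energy means anything? The convention: what follows is electronic energy at B3LYP-D3(BJ)/def2-SVP in the gas phase wherever nothing else is named, with each barrier counted from the minimum at the reactant end of the path.

How high is the barrier where the geometries were optimised, and what does the step cost from end to end? The climb comes out as an 80.3 kcal/mol barrier in electronic energy above the minimum at the reactant end of the path at B3LYP-D3(BJ)/def2-SVP in the gas phase. Across the step stands a reaction energy in electronic energy between the minima at the two ends of the path at B3LYP-D3(BJ)/def2-SVP in the gas phase that comes to 41.9 kcal/mol.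

How does the number depend on the level chosen? Take the closest relative by name at the start, with an 80.5 kcal/mol barrier in electronic energy above the minimum at the reactant end of the path at B3LYP/def2-SVP//B3LYP-D3(BJ)/def2-SVP in the gas phase. Set against the geometry's own level, going from B3LYP-D3(BJ)/def2-SVP to B3LYP/def2-SVP//B3LYP-D3(BJ)/def2-SVP, in electronic energy in the gas phase, moves the barrier, counted from the minimum at the reactant end of the path, by 0.2 kcal/mol, which counts as about the same. For the step as a whole this level has a reaction energy in electronic energy between the minima at the two ends of the path at B3LYP/def2-SVP//B3LYP-D3(BJ)/def2-SVP in the gas phase that comes to 40.0 kcal/mol.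

What of the next level? The single points yield an 88.4 kcal/mol barrier in electronic energy above the minimum at the reactant end of the path at M06-2X/def2-TZVP//B3LYP-D3(BJ)/def2-SVP in the gas phase. In the comparison, going from B3LYP-D3(BJ)/def2-SVP to M06-2X/def2-TZVP//B3LYP-D3(BJ)/def2-SVP, in electronic energy in the gas phase, raises the barrier, counted from the minimum at the reactant end of the path, by 8.1 kcal/mol. Between the end points the calculation finds a reaction energy in electronic energy between the minima at the two ends of the path at M06-2X/def2-TZVP//B3LYP-D3(BJ)/def2-SVP in the gas phase that comes to 46.8 kcal/mol.

One level remains to be asked. Here the result is an 88.9 kcal/mol barrier in electronic energy above the minimum at the reactant end of the path at ωB97M-V/def2-TZVP//B3LYP-D3(BJ)/def2-SVP in the gas phase, beside a reaction energy in electronic energy between the minima at the two ends of the path at ωB97M-V/def2-TZVP//B3LYP-D3(BJ)/def2-SVP in the gas phase that comes to 48.2 kcal/mol. As for the difference, going from B3LYP-D3(BJ)/def2-SVP to ωB97M-V/def2-TZVP//B3LYP-D3(BJ)/def2-SVP, in electronic energy in the gas phase, raises the barrier, counted from the minimum at the reactant end of the path, by 8.6 kcal/mol.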